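As drawn in `FC(F)(F)[C:6]1=[C:2](c2cccnc2)[C@@H:9]2CC[C@H:5]1[C:8]2=[O:3]>>[O+:3]#[C-:8].FC(F)(F)[C:6]1=[CH:5]CC[CH:9]=[C:2]1c1cccnc1`, a trifluoromethyl group sits on C6 and a pyridyl group, attached through one of its ring carbons, sits on C2; these two carbons are the ends of the ring double bond C2-C6. C2 is bonded to C9 and C6 is bonded to C5, and each of C9 and C5 carries one hydrogen. C9 and C5 are also linked through a chain of two methylene groups. A third link between them is the single carbon C8, the carbonyl carbon of the ketone, which is double-bonded to O3. The reaction removes this one-carbon link from the molecule. C9-C8 breaks and C5-C8 breaks, and C8 departs with O3 as carbon monoxide, in which the two atoms are drawn with a triple bond and formal charges of opposite sign. In the ring that remains, C9-C2 rises to a double bond, C6-C5 rises to a double bond, and C2-C6 drops to a single bond. The organic product is a diene with a six-membered carbon ring. This reaction's class has a card (a summary in numbers, counted over reactions of one class), which rests on 53 reactions of our own computing; each is, as drawn, a cheletropic loss of carbon monoxide from a cyclic ketone to a diene; these reactions all start from a norborn-2-en-7-one with hydrogen or a methoxy, methoxycarbonyl, methyl, phenyl or trifluoromethyl group on a double-bond carbon of the ring; their size: 14 to 20 non-hydrogen atoms in all. From member to member of the card the group on the other double-bond carbon changes. Energies are electronic energies at ωB97M-V/def2-TZVP//B3LYP-D3(BJ)/def2-SVP in the gas phase; a barrier counts from the minimum at the reactant end of the path. The card's median barrier is 37.9 kcal/mol, and eight of ten of its barriers lie between 36.0 kcal/mol and 39.9 kcal/mol. For a member left out, the estimate by the others' median lies 1.2 kcal/mol from its calculated barrier on the mean; it comes within two kcal/mol for 81% of the members. Without this reaction in the count the card's median, its estimate, is 37.9 kcal/mol. The barrier that the calculation finds for this reaction is 37.8 kcal/mol. This barrier lies inside the span in which eight of ten of the card's barriers lie. The estimate stands 0.1 kcal/mol too high, which is smaller than the 1.2 kcal/mol that the card errs by on the mean. The card tells the two breaking bonds by their length: in each of its reactions the shorter one and the longer one; at the saddle point, the shorter breaking bond (C9-C8 here) measures 2.03 Å to 2.10 Å in eight of ten of the card's reactions, 2.07 Å by the card's estimate and 2.08 Å in the calculation; the longer breaking bond (C5-C8 here) measures 2.11 Å to 2.23 Å in eight of ten of the card's reactions, 2.14 Å by the card's estimate and 2.12 Å in the calculation.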